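`[CoH:4]<-1(<-[CH:6](c2ccc(C(=O)N/N=C/c3ccc(s3)[N+](=O)[O-])cc2)=[CH2:1]1)(<-[C-:2]#[O+])(<-[C-:5]#[O+])<-[C-]#[O+]`

Start with what holds still: C6 stays bonded to Co4 on both sides, and the aryl ring on C6 keeps its amide, imine and nitrothiophene chain. The step reads: `[CoH:4]<-1(<-[CH:6](c2ccc(C(=O)N/N=C/c3ccc(s3)[N+](=O)[O-])cc2)=[CH2:1]1)(<-[C-:2]#[O+])(<-[C-:5]#[O+])<-[C-]#[O+]>>[Co:4](<-[C-]#[O+])(<-[C-:5]#[O+])(<-[C-:2]#[O+])[C@H:6]([CH3:1])c1ccc(C(N/N=C/c2sc([N+](=O)[O-])cc2)=O)cc1`. The step is a hydride shift from cobalt to the end carbon of a bound alkene. At the start Co4 bears three carbon monoxide ligands. H4 and the side-on alkene C6-C1 complete the set on Co4. At the start the alkene is already lined up with the bond from Co4 to H4. On Co4, C2 starts opposite H4, and at the end it stands beside H4. C1-H4 forms while Co4-H4 and Co4-C1 turn into an agostic contact. This is a single step of the cycle, from a complex treated as formed. One arrangement of the ligands was computed. Behind both energies and geometries stands a neural network potential named OrbMol v2; OrbMol v2 aims to copy ωB97M-V/def2-TZVPD, and a small network trained at this level on similar steps corrected energies and geometries alike. All three points were treated as singlets.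

The forecaster saw the drawing, the kind of step, the method and a note on the starting form, but no number. The forecaster read a crowded but electron-rich centre whose hydride already bent toward the alkene, and it judged that little reorganisation was needed, with H4 only sliding onto C1 while C6 stayed on the metal as the alkyl carbon. It reasoned that insertions of this kind ran easily, and it expected a low barrier, helped slightly by the strong pull of C2 on the metal-hydrogen bond. It weighed the aryl group on C6 as a help to developing charge and as a source of crowding beside the metal, and it judged the distant chain too weakly withdrawing to matter. It expected a modestly downhill step, reasoning that the product lost the alkene donation but gained a strong carbon-hydrogen bond and could recover some stabilisation through an agostic contact from the new methyl group or through the neighbouring aryl ring. It pictured the saddle point as fairly early and hydride-bridged, with Co4-H4 stretched only a little and C1-H4 still long.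

The zero is the first minimum, in gas-phase electronic energy. The step climbs over an activation barrier of 1.3 kcal/mol. A single starting conformer underlies the barrier. The guess for the barrier, 6.0 kcal/mol, ended up 4.7 kcal/mol too high. The second minimum sits 6.9 kcal/mol below the first. For end minus start the guess came to -6.0 kcal/mol, 0.9 kcal/mol too high. The profile also holds 8.2 kcal/mol for the reverse step. One barrier of the step, forward or back, lies near the method's error. The electronic energies contain no zero-point energy, while a hydrogen moves in this step.

At the outset Co4-H4 is 1.48 Å, at the top 1.49 Å, at the finish 1.74 Å. For Co4-H4 at the transition state the forecast was 1.50 Å, 0.01 Å too long. At the top C1-H4 is 1.70 Å, at the finish 1.17 Å. The guess for C1-H4 in the transition structure, 1.68 Å, lay 0.02 Å too short. At the outset Co4-C1 is 2.20 Å, at the top 2.13 Å, at the finish 2.20 Å. C6-C1 passes from 1.36 Å through 1.40 Å at the top to 1.50 Å. At the top Co4-C6 is 2.10 Å, at the finish 1.98 Å. At the outset Co4-C5 is 1.78 Å, at the top 1.80 Å, at the finish 1.80 Å. At the top the angle C6-Co4-H4 comes to 90°, and the angle Co4-H4-C1 measures 83° at the top. The drawing leaves it out, but at the end H4 and C1 are still held by Co4, an agostic contact. No other reactive group of the molecule was examined. The calculation did not choose which carbon ends on cobalt; the drawing set it.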